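`N#C[C:6]#[N+:4][O-:3].CCS(=O)(=O)[C:2]#[N:8]`

Start from the ring: five atoms, C6, N4, O3, C2 and N8, closed by two new bonds, C6-N8 and O3-C2. The cyano member as drawn: `N#C[C:6]#[N+:4][O-:3].CCS(=O)(=O)[C:2]#[N:8]>>CCS(=O)(=O)[c:2]1[o:3][n:4][c:6](C#N)[n:8]1`. In `N#C[C:6]#[N+:4][O-:3]`, C6 is triply bonded to N4, N4 carries the positive formal charge and O3 the negative one, and C6 also bears the cyano group. The other molecule, `CCS(=O)(=O)[C:2]#[N:8]`, has C2 triply bonded to N8, with an ethylsulfonyl group on C2. The isopropyl member starts from `CC(C)[C:6]#[N+:4][O-:3]` and the very same partner. The one change is the group on C6, and C6 is an atom that gains a bond: the varied group sits directly on the ring, at one end of C6-N8.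

What does the swap do to the barrier? At the transition state, what happens at C6-N8, the bond on the changed carbon, and what happens across the ring at O3-C2? How evenly do the two bonds change, and where does the step end?

Conventions for these notes, before any energy: unless the sentence names something else, read every energy as electronic energy at ωB97M-V/def2-TZVP on geometries from B3LYP-D3(BJ)/def2-SVP in the gas phase and every barrier as measured from the separated molecules. In the calculation, from the cyano member to the isopropyl member the barrier in electronic energy above the separated molecules at ωB97M-V/def2-TZVP//B3LYP-D3(BJ)/def2-SVP in the gas phase goes down by 6.8 kcal/mol, from 13.7 kcal/mol to 6.9 kcal/mol.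

Now each member's transition state. For anything on bond progress, the bond orders are of Wiberg's kind, in the IAO basis, at B3LYP-D3(BJ)/def2-SVP. On the place along the path, the transition state is early in both members, and the mean share of their change in bond order that the two forming bonds have made at the transition state of the cyano member, 22%, and that at the transition state of the isopropyl member, 22%, are about the same.

Bond by bond, then. Start at the changed carbon, where C6-N8 at the transition state of the cyano member, 2.02 Å, is shorter than that bond at the transition state of the isopropyl member, 2.08 Å. Then the other new bond, between O3 and C2, where O3-C2 at the transition state of the isopropyl member, 2.16 Å, is shorter than that bond at the transition state of the cyano member, 2.26 Å.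

How evenly do the two bonds change? The synchronicity at the transition state of the cyano member, 0.81, is smaller than that at the transition state of the isopropyl member, 0.93. Looking at the isopropyl member by itself, C6-N8 and O3-C2 are about equally far along at the transition state of the isopropyl member.

The products are `CCS(=O)(=O)[c:2]1[n:8][c:6](C#N)[n:4][o:3]1` for cyano and `CCS(=O)(=O)[c:2]1[n:8][c:6](C(C)C)[n:4][o:3]1` for isopropyl, each a five-membered ring with the ethylsulfonyl group on C2 and the varied group on C6. At the end of the step, the reaction energy in electronic energy between the separate, relaxed molecules of the two sides at ωB97M-V/def2-TZVP//B3LYP-D3(BJ)/def2-SVP in the gas phase for the isopropyl member, -62.9 kcal/mol, is lower than that for the cyano member, -59.3 kcal/mol.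

A second set of barriers, for comparison: the barrier in electronic energy above the separated molecules at B3LYP-D3(BJ)/def2-SVP in the gas phase for the cyano member, 10.5 kcal/mol, is higher than that for the isopropyl member, 2.5 kcal/mol.

Does the barrier go along with the C6-N8 distance at the transition state?

In this pair the lower barrier in electronic energy above the separated molecules at ωB97M-V/def2-TZVP//B3LYP-D3(BJ)/def2-SVP in the gas phase goes with the longer C6-N8 distance at the transition state.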